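Let us begin with the ring in which the bonds change, and put the step on the board: `CC(=O)/[CH:2]=[N+:6](/C)[O-:3].C[C:5]#[C:4]c1ccco1>>CC(=O)[C@@H:2]1[N:6](C)[O:3][C:5](C)=[C:4]1c1ccco1`. At the saddle point the reacting atoms C2, N6, O3, C5 and C4 form a ring of five atoms. As drawn, from left to right, this step is a 1,3-dipolar cycloaddition of a nitrone to an alkyne.

Now we read the drawing. On the left-hand molecule, C2 carries the carbonyl group, N6 carries a methyl group and a formal positive charge, and O3 carries a formal negative charge. On the other molecule, C4 carries the furan ring and C5 a methyl group. C2-C4 forms and O3-C5 forms: two new bonds in the same step. C2-N6 drops to a single bond. C4-C5 is drawn triple on the left and double on the right. The shape at the saddle point is s-trans, with the oxygen of the carbonyl group on C2 on the side of its bond to C2 away from the double bond C2-N6.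

We work with one set of geometries: the saddle point and the minima on both sides are optimised at B3LYP-D3(BJ)/def2-SVP, and each further level is a single point on those structures. Three questions go on the board. How high is the barrier at the level of the geometry? What does each further level give on the same structures? How far does each of those numbers stand from the geometry's own barrier?

Here the level is B3LYP-D3(BJ)/def2-SVP in the gas phase, energies are told in electronic energy and a barrier is measured from the separated molecules, save where something else is named.

For the first question, the calculation has a 7.3 kcal/mol barrier in electronic energy above the separated molecules at B3LYP-D3(BJ)/def2-SVP in the gas phase. Our next single point on the same saddle point yields a 12.2 kcal/mol barrier in electronic energy above the separated molecules at B3LYP-D3(BJ)/def2-TZVP//B3LYP-D3(BJ)/def2-SVP in the gas phase. Beside it we write a 10.6 kcal/mol barrier in electronic energy above the separated molecules at PBE0-D3(BJ)/def2-TZVP//B3LYP-D3(BJ)/def2-SVP in the gas phase. The following entry is a 10.9 kcal/mol barrier in electronic energy above the separated molecules at ωB97M-V/def2-TZVP//B3LYP-D3(BJ)/def2-SVP in the gas phase. Then comes a 10.4 kcal/mol barrier in electronic energy above the separated molecules at M06-2X/6-311+G(d,p)//B3LYP-D3(BJ)/def2-SVP in the gas phase. The row closes with a 9.8 kcal/mol barrier in electronic energy above the separated molecules at ωB97X-D/def2-SVP//B3LYP-D3(BJ)/def2-SVP in the gas phase.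

Now we turn to the two ends of the path. In the same order, the calculation finds a -50.7 kcal/mol reaction energy in electronic energy between the separate, relaxed molecules of the two sides at B3LYP-D3(BJ)/def2-SVP in the gas phase and a -43.0 kcal/mol reaction energy in electronic energy between the separate, relaxed molecules of the two sides at B3LYP-D3(BJ)/def2-TZVP//B3LYP-D3(BJ)/def2-SVP in the gas phase. The next pair of entries is a -51.8 kcal/mol reaction energy in electronic energy between the separate, relaxed molecules of the two sides at PBE0-D3(BJ)/def2-TZVP//B3LYP-D3(BJ)/def2-SVP in the gas phase and a -53.3 kcal/mol reaction energy in electronic energy between the separate, relaxed molecules of the two sides at ωB97M-V/def2-TZVP//B3LYP-D3(BJ)/def2-SVP in the gas phase. The closing pair is a -52.1 kcal/mol reaction energy in electronic energy between the separate, relaxed molecules of the two sides at M06-2X/6-311+G(d,p)//B3LYP-D3(BJ)/def2-SVP in the gas phase and a -56.8 kcal/mol reaction energy in electronic energy between the separate, relaxed molecules of the two sides at ωB97X-D/def2-SVP//B3LYP-D3(BJ)/def2-SVP in the gas phase.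

That leaves the third question, and we go back to the barriers. The geometry's own barrier is our reference, and we take the single points in the order we wrote them down.

To start the row, from B3LYP-D3(BJ)/def2-SVP to B3LYP-D3(BJ)/def2-TZVP//B3LYP-D3(BJ)/def2-SVP the barrier, counted from the separated molecules, rises by 4.9 kcal/mol; both barriers are in electronic energy in the gas phase. Next, from B3LYP-D3(BJ)/def2-SVP to PBE0-D3(BJ)/def2-TZVP//B3LYP-D3(BJ)/def2-SVP the barrier, counted from the separated molecules, rises by 3.3 kcal/mol; both barriers are in electronic energy in the gas phase. For the third entry, from B3LYP-D3(BJ)/def2-SVP to ωB97M-V/def2-TZVP//B3LYP-D3(BJ)/def2-SVP the barrier, counted from the separated molecules, rises by 3.6 kcal/mol; both barriers are in electronic energy in the gas phase. Then, from B3LYP-D3(BJ)/def2-SVP to M06-2X/6-311+G(d,p)//B3LYP-D3(BJ)/def2-SVP the barrier, counted from the separated molecules, rises by 3.1 kcal/mol; both barriers are in electronic energy in the gas phase. Finally, from B3LYP-D3(BJ)/def2-SVP to ωB97X-D/def2-SVP//B3LYP-D3(BJ)/def2-SVP the barrier, counted from the separated molecules, rises by 2.5 kcal/mol; both barriers are in electronic energy in the gas phase.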